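`C[C-:1]=[N+:9]=[C:5](N)[CH2:4][CH3:2]`

C2-C1 and C2-C4 are the bonds to look for, one to be made and one to be broken, as you read `C[C-:1]=[N+:9]=[C:5](N)[CH2:4][CH3:2]>>C[C:1](=[N:9][C:5](N)=[CH2:4])[CH3:2]`. Sorted by what happens to the bonds, this step stands with steps that start from one molecule, from a public data set, recomputed alike, in which likewise a carbon-carbon bond forms, a carbon-carbon bond breaks, a carbon-carbon single bond becomes a double bond and a carbon-nitrogen double bond becomes a single bond. Of a structure only the changing bonds, and which of them have an atom in common, decide on membership; 9 non-hydrogen atoms is the largest member's size. What do you start from? The reactant is a single open chain in which C1, N9 and C5 are linked by two consecutive double bonds. C1 carries the formal negative charge and a methyl group, and as drawn it bears no hydrogen. N9 carries the formal positive charge, which makes the molecule neutral overall. C5 bears an amino group and is joined to C4. And what is C4? It is a methylene carbon holding C2, a methyl carbon, and the two together make up an ethyl group on C5. Where does C2 end up? C2-C4 breaks and C2-C1 forms, with C2 passing from C4 to C1 along with its three hydrogens. C5-C4 rises to a double bond, and C5-N9 drops to a single bond. What is new in the product? C1 now bears two methyl groups, C4 is a terminal methylene carbon double-bonded to C5, and both formal charges are gone. Counted from the minimum at the reactant end of the path: electronic energies, gas phase, geometries from B3LYP-D3(BJ)/def2-SVP throughout. This step's barrier reads 59.8 kcal/mol at M06-2X/def2-TZVP and 58.6 kcal/mol at ωB97M-V/def2-TZVP, a move by -1.2 kcal/mol. That move has a median of -1.1 kcal/mol in its class (38 steps computed alike) and runs from -2.1 kcal/mol to -0.3 kcal/mol in eight of ten: this step lies inside that span. For a next step computed alike expect the barrier at ωB97M-V/def2-TZVP within 1.0 kcal/mol of its barrier at M06-2X/def2-TZVP plus the class's median: of the steps counted, eight of ten or more bear that out. Two distances for this step: 1.2 kcal/mol between its barriers at M06-2X/def2-TZVP and at ωB97M-V/def2-TZVP as they stand, 0.1 kcal/mol once the median is added (58.7 kcal/mol): the latter is within the allowance. This step is itself among the 38 steps counted.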